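Student: When someone quotes the barrier for this step, what does that number mean, and how high is it here?

Tutor: Start with the drawing, `C[CH:5]=[N+:3]=[N-:6].C[C:2](C)=[CH:1]C1CC1>>C[C@@H:5]1[N:3]=[N:6][C@H:1](C2CC2)[C:2]1(C)C`. C5 carries one methyl group and a hydrogen, and it is bonded to N3, which leads on to the end nitrogen N6. In the other molecule, C2 carries two methyl groups, while C1 carries a cyclopropyl group and a hydrogen. The step drawn here, read from left to right, is a 1,3-dipolar cycloaddition of a diazo compound to an alkene. C5-C2 forms and N6-C1 forms, so a ring of five atoms closes through C5, N3, N6, C1 and C2. C5-N3 drops to a single bond, and so does C2-C1.

From these structures alone, one would expect a reasonably reactive dipole to meet an unactivated alkene. The forecaster reasoned that the alkene offered no electron-withdrawing group to lower its empty orbital. It thought the frontier orbital gap would be moderate. The forecaster expected the two methyl groups and the cyclopropyl group to resist the approach of the dipole. It judged that the barrier should sit somewhat above those of activated alkenes. For the energy of the whole step, the forecaster reasoned that two new sigma bonds formed from a pi system should make the step strongly exothermic. It expected the substituted product ring to take some of that energy back.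

Now we need a convention, since one saddle point can carry several correct numbers. Throughout this answer, energies are given in electronic energy at ωB97M-V/def2-TZVP//B3LYP-D3(BJ)/def2-SVP in the gas phase and a barrier is counted from the separated molecules, unless something else is named. On that footing, the calculation arrives at an 18.9 kcal/mol barrier at ωB97M-V/def2-TZVP//B3LYP-D3(BJ)/def2-SVP in the gas phase, in electronic energy, above the separated molecules. The blind forecast of 21.0 kcal/mol for the barrier in electronic energy above the separated molecules at ωB97M-V/def2-TZVP//B3LYP-D3(BJ)/def2-SVP in the gas phase proved 2.1 kcal/mol too high.

Next, keep the structures and change only the method applied to them. Across the methods on hand, the barrier in electronic energy above the separated molecules in the gas phase, always with the saddle point and the minima on both sides as optimised at B3LYP-D3(BJ)/def2-SVP, comes to 15.3 kcal/mol at B3LYP-D3(BJ)/def2-SVP, 20.7 kcal/mol at M06-2X/def2-TZVP, 15.2 kcal/mol at PBE0-D3(BJ)/def2-SVP, 18.2 kcal/mol at ωB97X-D/def2-SVP and 18.9 kcal/mol at ωB97M-V/def2-TZVP. Each can be set against the method that produced the geometries. Take one comparison: in electronic energy in the gas phase, the change from B3LYP-D3(BJ)/def2-SVP to M06-2X/def2-TZVP//B3LYP-D3(BJ)/def2-SVP raises the barrier, counted from the separated molecules, by 5.4 kcal/mol. A second runs like this: in electronic energy in the gas phase, the change from B3LYP-D3(BJ)/def2-SVP to ωB97X-D/def2-SVP//B3LYP-D3(BJ)/def2-SVP raises the barrier, counted from the separated molecules, by 2.9 kcal/mol. The third reads differently: in electronic energy in the gas phase, the change from B3LYP-D3(BJ)/def2-SVP to PBE0-D3(BJ)/def2-SVP//B3LYP-D3(BJ)/def2-SVP moves the barrier, counted from the separated molecules, by 0.1 kcal/mol: the two values count as about the same.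

Then the surroundings change, with four continuum settings in turn. For the polar solvent, going from the gas phase to a conductor-like polarizable continuum model of acetonitrile at B3LYP-D3(BJ)/def2-SVP, in electronic energy, moves the barrier, counted from the separated molecules, by 0.9 kcal/mol: the two values count as about the same. Its second model gives this: going from the gas phase to the SMD (solvation model based on density) continuum model of acetonitrile at B3LYP-D3(BJ)/def2-SVP, in electronic energy, moves the barrier, counted from the separated molecules, by 0.7 kcal/mol: the two values count as about the same. Toluene comes next, and going from the gas phase to a conductor-like polarizable continuum model of toluene at B3LYP-D3(BJ)/def2-SVP, in electronic energy, moves the barrier, counted from the separated molecules, by 0.5 kcal/mol: the two values count as about the same. Its companion model completes the set: going from the gas phase to the SMD (solvation model based on density) continuum model of toluene at B3LYP-D3(BJ)/def2-SVP, in electronic energy, moves the barrier, counted from the separated molecules, by 0.9 kcal/mol: the two values count as about the same.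

Last, look at where the step leads. The path ends with a -34.2 kcal/mol reaction energy at ωB97M-V/def2-TZVP//B3LYP-D3(BJ)/def2-SVP in the gas phase, in electronic energy, between the minima at the two ends of the path. The same path also shows a -25.3 kcal/mol reaction energy at B3LYP-D3(BJ)/def2-SVP in the gas phase, in electronic energy, between the minima at the two ends of the path. The two sides yield a -40.0 kcal/mol reaction energy at ωB97M-V/def2-TZVP//B3LYP-D3(BJ)/def2-SVP in the gas phase, in electronic energy, between the separate, relaxed molecules of the two sides. The blind forecast of -38.0 kcal/mol for the reaction energy in electronic energy between the separate, relaxed molecules of the two sides at ωB97M-V/def2-TZVP//B3LYP-D3(BJ)/def2-SVP in the gas phase proved 2.0 kcal/mol too high, which counts as a hit.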